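Let us start with what stands on the board. The reactant `C[n:2]1nn[cH:4][cH:3]1` is a five-membered ring of two carbons and three nitrogens. N2 carries the methyl group and is bonded to C3. C3 bears one hydrogen and is bonded to C4. C4 bears H4 and has an unsubstituted ring nitrogen as its other neighbour. In the product `C[N:2]1[N-][N+]#[C:4][CH2:3]1` C3 has become a methylene carbon, C4 has no hydrogen and is drawn with a triple bond to its nitrogen, which carries a formal positive charge, and the nitrogen next to N2 carries a formal negative charge. The bookkeeping is short. C4-H4 breaks, C3-H4 forms, and the three reacting atoms C3, C4 and H4 make up a three-membered ring at the transition state.

What would one expect from the drawing alone? The forecaster reasoned that the product would lie very high in energy, since the ring would give up its cyclic conjugation, separate charge and hold a triple bond inside five atoms. It reasoned that the transition state should then look like the product. The forecaster thought that the old bond to hydrogen would have to give way before the new one could be established on the neighbouring carbon. The forecaster judged that the structures hold no place for an intermediate, so a single migration was expected. For the height, the forecaster assumed the kind of barrier that it would assign to turning such a heterocycle into an ylide-like isomer by moving a hydrogen.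

Now we walk along the path, and we need two conventions. On energies, unless something else is named, an energy here is an electronic energy at B3LYP-D3(BJ)/def2-SVP in the gas phase, and a barrier is counted from the minimum at the reactant end of the path. On the electronic measures, the bond orders are of Wiberg's kind, in the IAO basis and the charges are IAO charges.

We look at H4 while it still sits near C4, and ask how close it stands to C3 and what that costs: 24% into the stretch of the path in which the bonds change, the electronic energy at B3LYP-D3(BJ)/def2-SVP in the gas phase stands at 74.7 kcal/mol above the minimum at the reactant end of the path; C3-H4 is 1.49 Å long (bond order 0.18), C4-H4 is 1.20 Å long (0.73).

Where does the top of the path lie? The calculation gives an 88.3 kcal/mol barrier in electronic energy above the minimum at the reactant end of the path at B3LYP-D3(BJ)/def2-SVP in the gas phase. Right beside it, on the same geometries, stands an 84.5 kcal/mol barrier in electronic energy above the minimum at the reactant end of the path at ωB97M-V/def2-TZVP//B3LYP-D3(BJ)/def2-SVP in the gas phase. On the height, the blind forecast of 78.0 kcal/mol for the barrier in electronic energy above the minimum at the reactant end of the path at B3LYP-D3(BJ)/def2-SVP in the gas phase came out 10.3 kcal/mol too low. As for its place along the path, the transition state lies at 56% of the stretch of the path in which the bonds change. On the character of that point, the blind forecast that the transition state would be late holds: judged by how far the bond changes have come, the transition state is late.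

Next we look past the top, with our eyes on the same two bonds to H4 and on the energy: 72% into the stretch of the path in which the bonds change, the electronic energy at B3LYP-D3(BJ)/def2-SVP in the gas phase stands at 87.0 kcal/mol above the minimum at the reactant end of the path; C3-H4 is 1.15 Å long (bond order 0.73), C4-H4 is 1.64 Å long (0.16).

How do the two bonds to hydrogen share the stretch? The calculation gives a midpoint for each: C4-H4 is half changed at 42% of the stretch of the path in which the bonds change, and C3-H4 is half changed at 46% of that stretch. On the sequence, the blind forecast that C4-H4 would change before C3-H4 along the path stays open: the calculation does not settle it.

That leaves the question of how many events the path holds, and here the forecast that the path would run in one stage holds: the path runs in one stage.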